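Start with the groups on the reacting atoms, and keep the step as drawn in front of you: `CC(C)O[C:9](=[O:3])[CH:7]=[C:2]=[O:10].C[C:5]#[CH:6]>>CC(C)O[c:9]1[o:3][cH:6][c:5](C)[c:2](=[O:10])[cH:7]1`. As drawn, from left to right, this step is a [4+2] cycloaddition of an alpha-oxoketene with an alkyne to a 4H-pyran-4-one. What do you have on the left? One molecule is `CC(C)O[C:9](=[O:3])[CH:7]=[C:2]=[O:10]`. Its C9 carries the isopropoxy group and the carbonyl oxygen O3, and C9 is joined to C7, which bears one hydrogen. C7 is double-bonded to C2, and C2 is double-bonded to O10, which makes up the ketene unit. The other molecule, `[CH:6]#[C:5]C`, is propyne: C5 carries the methyl group, C6 carries one hydrogen, and a triple bond joins them. And on the right? There is one molecule, `C[c:5]1[cH:6][o:3][c:9](OC(C)C)[cH:7][c:2]1=[O:10]`, with a six-membered ring of O3, C6, C5, C2, C7 and C9, in which C2 carries O10 as the ring ketone oxygen. Which bonds are new? Two bonds form: O3-C6 and C2-C5. Which are gone? None: every pair of atoms bonded on the left is still bonded on the right. What changes in the drawing among those pairs? O3-C9 drops to a single bond. C7-C2 drops to a single bond. C9-C7 rises to a double bond. C6-C5, triple in propyne, is drawn double in the ring. The two levels differ in how the energy is computed, not in the structures: the geometries are those of B3LYP-D3(BJ)/def2-SVP; the comparison is of electronic energies in the gas phase; reaction energies are differences between the separate, relaxed molecules of the two sides. From B3LYP/def2-SVP to B3LYP-D3(BJ)/def2-SVP this step's reaction energy goes from -41.8 kcal/mol to -48.1 kcal/mol, a shift of -6.3 kcal/mol. Among the 277 steps counted for this class, the median shift is -6.0 kcal/mol and eight of ten fall between -7.2 kcal/mol and -4.8 kcal/mol; among those counted, this step lies inside that span. For a further step in this class, the class's rule gives that step's reaction energy at B3LYP-D3(BJ)/def2-SVP as the one at B3LYP/def2-SVP less 6.0 kcal/mol, with a margin of 1.2 kcal/mol, that span's farthest reach from its median; the margin is on the shift between the two levels alone, not on how accurate either level is. Worked on this step, -41.8 kcal/mol less 6.0 kcal/mol makes -47.8 kcal/mol, against -48.1 kcal/mol at B3LYP-D3(BJ)/def2-SVP, a gap of 0.3 kcal/mol, inside the margin.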